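I am looking at `Clc1ccc(/[CH:9]=[CH:7]/[CH2:8][O:3][C:5](C(Cl)(Cl)Cl)=[NH:6])cc1>>Clc1ccc([C@@H:9]([NH:6][C:5](C(Cl)(Cl)Cl)=[O:3])[CH:7]=[CH2:8])cc1`: how far along its path does the saddle point of this step lie, and does that go with the rest of its class?

Begin with what has to be made and what has to be broken: N6-C9 forms and O3-C8 breaks. As drawn, from left to right, this step is a [3,3]-sigmatropic rearrangement of an allylic imidate to an amide (the Overman type). Four more bonds change order, and all four can be read off the drawings, so let us go through the two structures slowly, atom by atom.

Take the reactant and walk along its chain. C9 holds one hydrogen and a phenyl ring, and that ring carries a chlorine para to C9. A double bond, drawn trans, joins C9 to C7, which holds one hydrogen. C7 is joined by a single bond to C8, a methylene carbon. C8 is bonded to O3, and O3 to C5. C5 bears a trichloromethyl group and is joined by a double bond to N6, which holds one hydrogen. N6 and C9 stand at the two ends of this chain, and the reactant has no bond between them.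

Now cross the arrow. The new bond N6-C9 links those two ends, and O3-C8 is lost. On the carbon side, C8-C7 rises to a double bond and C7-C9 drops to a single bond, so C7 and C8 make up a vinyl group with a methylene end. On the other side, C5-O3 rises to a double bond and N6-C5 drops to a single bond, so C5 is a carbonyl carbon that keeps its trichloromethyl group, and N6 is an amide nitrogen that keeps its hydrogen. C9 keeps its hydrogen and its chlorophenyl ring and now bears N6 and the vinyl group as well. It carries four different groups and is drawn with one definite configuration.

The reacting atoms are therefore N6, C5, O3, C8, C7 and C9. At the saddle point they form a ring of six atoms, a chair.

How far a bond has come means the share that it has made of its change in Wiberg bond order between the path's two ends; energies are electronic, at B3LYP-D3(BJ)/def2-SVP, in the gas phase, counted from the minimum at the reactant end of the path. This step's barrier is 28.7 kcal/mol and its reaction energy -13.0 kcal/mol. At the saddle point N6-C9 measures 2.26 Å (bond order 0.26) and O3-C8 measures 2.07 Å (bond order 0.31). 46%: so far, on the mean, the two forming and breaking bonds have come at the saddle point; over 127 steps of the class, computed alike, the median is 45%, and the middle eight tenths run from 41% to 47%: this step lies at the upper edge of that span, within a point of its end. Of these steps the half with a reaction energy of -20.0 kcal/mol or under has its saddle points at a median of 44%, the other half at 46%: 2 points apart, the more downhill half the less far along, but step by step the tie is weak (a correlation of +0.46 between reaction energy and progress; under +0.50): in this class the two halves do not part clearly; this step is of the less downhill half. The 159 classes computed alike, cut in three by their median reaction energies: in the most downhill third (-108.0 kcal/mol to -34.6 kcal/mol) the classes' saddle points lie at a median of 26%, in the middle third at 39%, in the third at the uphill end (-9.5 kcal/mol to +38.3 kcal/mol) at 51%; this step's class, at -20.0 kcal/mol, is of the middle third; for related steps textbooks know this direction, the more downhill the earlier the saddle point, as the Hammond postulate. Over the steps of this step's class the bond in N6-C9's place is the further along at the saddle point in 0 of every 100, the one in O3-C8's place in 94; in 6 the two are level or no call can be made; in this step O3-C8 is the further along. Within 4 points of the median of this step's class: there lie eight of ten or more of its steps, and so much a next step of the class has to allow for.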